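Which groups sit on the reacting atoms of `C[C:3](C)=[C:1]([NH2:7])/[C:6](N)=C/O`? C3 carries two methyl groups and a double bond to C1. C1 carries the amino nitrogen N7 and a single bond to C6. C6 carries a second amino group and a double bond to a carbon that bears a hydroxyl group. The molecule is an open chain, uncharged as drawn, with one carbon-carbon double bond on each side of C1-C6.

What does the step make of it? The reaction as drawn is `C[C:3](C)=[C:1](/[C:6](N)=C/O)[NH2:7]>>C[C:3](C)([C-:1]=[NH2+:7])/[C:6](N)=C/O`.

This step is classed by the bonds that change in it: a carbon-carbon bond forms, a carbon-carbon bond breaks, a carbon-nitrogen single bond becomes a double bond and a carbon-carbon double bond becomes a single bond; the other members are steps that start from one molecule, taken from a public data set and computed anew, that share this pattern.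

In the steps of one class the same bonds change and the same ones share an atom; the members have at most 10 non-hydrogen atoms.

Which bonds are these in this molecule? The four labelled atoms are C1, C3, C6 and N7. C6 is bonded to C1 in the reactant and to C3 in the product: C6-C3 forms and C1-C6 breaks. C1-C3 drops to a single bond, and C1-N7 rises to a double bond.

What shape do the reacting atoms take at the saddle point? C1, C3 and C6 form a three-membered ring there, and N7 lies outside it, bonded to C1.

What is new in the product, `C[C:3](C)([C-:1]=[NH2+:7])/[C:6](N)=C/O`? C3 now has four carbon neighbours: its two methyl groups, C1 and C6. C1 has two neighbours, C3 and N7, and bears a formal negative charge. N7 bears a formal positive charge and two hydrogens.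

One level throughout, B3LYP-D3(BJ)/def2-SVP, geometries and harmonic frequencies included; 298.15 K, an ideal gas at 1 atm; in this class one molecule passes through the saddle point; each barrier is taken from the minimum at the reactant end of the path.

From electronic to Gibbs free energy a barrier adds three changes: zero-point energy, thermal enthalpy, and entropy times minus the temperature.

For this step the calculation gives 69.8 kcal/mol in electronic energy and 68.9 kcal/mol in free energy: its correction is -0.9 kcal/mol.

In the 110 steps counted for this class the median correction is -1.6 kcal/mol, four in five from -2.5 kcal/mol to -0.8 kcal/mol; this step's correction lies inside that range.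

A margin of 0.9 kcal/mol around the electronic barrier less 1.6 kcal/mol took in at least four in five of these steps: keep it for a further step.

On this step the rule predicts 68.2 kcal/mol, the calculation finds 68.9 kcal/mol, 0.7 kcal/mol away, inside the margin.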